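Let us start at the board with the drawing alone. The cyclobutanone `CC(C)(C)[CH:4]1[CH2:6][C:8](=O)[CH2:2]1` is a four-membered ring of carbons. C8 is the carbonyl carbon and carries the oxygen. C4 stands across the ring from it and carries the tert-butyl group and one hydrogen. C2 and C6 are the two methylene carbons, each bonded to both C4 and C8. The tert-butyl group and the carbonyl group each have both methylene carbons as neighbours.

The step drawn here, read from left to right, is a [2+2] cycloreversion of a cyclobutanone to a ketene and an alkene.

Now we can write down what has to happen. C6-C4 breaks and C2-C8 breaks. C6-C8 rises to a double bond, and C4-C2 rises to a double bond. On the right we then have two molecules: C8 and C6 with the oxygen make up the ketene `C=C=O`, and C4 and C2 make up the alkene `[CH2:2]=[CH:4]C(C)(C)C`, with the tert-butyl group still on C4.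

We have a saddle point for this step, and the minima on both sides, optimised at B3LYP-D3(BJ)/def2-SVP. Every other level we have is a single point on those geometries. That leaves three further levels: M06-2X/6-31G(d), ωB97M-V/def2-TZVP and ωB97X-D/def2-TZVP. How high does this step stand? What does going to another level on the same geometries do to that number, and by how much at each one? And what does the reaction energy come to?

Energies are given in electronic energy at B3LYP-D3(BJ)/def2-SVP in the gas phase, unless something else is named, and a barrier is counted from the reactant at its lowest located minimum.

We take the shifts before the barriers themselves, one level at a time, in the order of that list. In electronic energy in the gas phase, the change from B3LYP-D3(BJ)/def2-SVP to M06-2X/6-31G(d)//B3LYP-D3(BJ)/def2-SVP raises the barrier, counted from the reactant at its lowest located minimum, by 7.1 kcal/mol. Now come the two levels that share a basis set. In electronic energy in the gas phase, the change from B3LYP-D3(BJ)/def2-SVP to ωB97M-V/def2-TZVP//B3LYP-D3(BJ)/def2-SVP raises the barrier, counted from the reactant at its lowest located minimum, by 5.0 kcal/mol. The second of those two comes next. In electronic energy in the gas phase, the change from B3LYP-D3(BJ)/def2-SVP to ωB97X-D/def2-TZVP//B3LYP-D3(BJ)/def2-SVP raises the barrier, counted from the reactant at its lowest located minimum, by 5.1 kcal/mol.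

With the shifts on the board, we write the barriers in the same order, with the geometry's own level at the head. On the geometries optimised at B3LYP-D3(BJ)/def2-SVP, the saddle point's and those of the minima on both sides, the barrier in electronic energy above the reactant at its lowest located minimum in the gas phase comes to 50.4 kcal/mol at B3LYP-D3(BJ)/def2-SVP, 57.5 kcal/mol at M06-2X/6-31G(d), 55.3 kcal/mol at ωB97M-V/def2-TZVP and 55.5 kcal/mol at ωB97X-D/def2-TZVP.

Now the other side of the step, the two products apart from each other. The calculation gives a 27.0 kcal/mol reaction energy in electronic energy between the separate, relaxed molecules of the two sides at B3LYP-D3(BJ)/def2-SVP in the gas phase. Beside it we write a 31.6 kcal/mol reaction energy in electronic energy between the separate, relaxed molecules of the two sides at M06-2X/6-31G(d)//B3LYP-D3(BJ)/def2-SVP in the gas phase. The next line on the board carries a 26.6 kcal/mol reaction energy in electronic energy between the separate, relaxed molecules of the two sides at ωB97M-V/def2-TZVP//B3LYP-D3(BJ)/def2-SVP in the gas phase. The last line carries a 27.6 kcal/mol reaction energy in electronic energy between the separate, relaxed molecules of the two sides at ωB97X-D/def2-TZVP//B3LYP-D3(BJ)/def2-SVP in the gas phase.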